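`CC(C)(c1cccc(Cl)c1)[C:3]#[CH:7].C[S:6][OH:1]>>CC(C)(c1cccc(Cl)c1)/[CH:3]=[CH:7]/[S@:6](C)=[O:1]`

`COC(=O)CC(C)(C)[C:3]#[CH:7].C[S:6][OH:1]>>COC(=O)CC(C)(C)/[CH:3]=[CH:7]/[S@@:6](C)=[O:1]`

Read from left to right, both reactions drawn here are of one class: each is a syn addition of a sulfenic acid to an alkyne over five centres, giving the vinyl sulfoxide.

In both reactions the reacting atoms are the same: the two carbons of the triple bond, C3 and C7, and the sulfur S6, oxygen O1 and hydrogen H1 of the sulfenic acid. The acid partner is identical in both, with a methyl group on S6, O1 bonded to S6 and H1 bonded to O1. The alkyne is terminal: C7 carries a hydrogen, and C3 is bonded to a quaternary carbon that also bears two methyl groups. C3-H1 and C7-S6 form, O1-H1 breaks, S6-O1 turns from a single bond into a double bond, and C3-C7 turns from a triple bond into a double bond. Hydrogen H1 ends on C3 and sulfur S6 on C7, with O1 staying on S6 as the sulfoxide oxygen.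

The one group that differs is the fourth substituent on the quaternary carbon. In the 3-chlorophenyl member it is a benzene ring, bonded through a ring carbon, with a chlorine atom meta to that bond. In the (methoxycarbonyl)methyl member it is a methylene carbon bearing a methyl ester. Either way the group sits on the quaternary carbon, next to C3, and none of its atoms takes part in a bond that forms or breaks. Each product is a vinyl sulfoxide, with the methyl sulfoxide on C7 and the quaternary carbon on C3, these two substituents drawn trans across the alkene.

One set of geometries, from B3LYP-D3(BJ)/def2-SVP, serves both levels; both members' barriers are counted from the separated molecules; the barriers are given in electronic energy, in the gas phase; a gap is called only where it is larger than 1.0 kcal/mol.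

The 3-chlorophenyl member comes to a barrier of 8.5 kcal/mol at B3LYP-D3(BJ)/def2-SVP, the (methoxycarbonyl)methyl member to one of 6.7 kcal/mol; between the two lies a gap of 1.8 kcal/mol, the (methoxycarbonyl)methyl member being the lower.

For the 3-chlorophenyl member the barrier at B3LYP-D3(BJ)/def2-TZVP is 10.6 kcal/mol, for the (methoxycarbonyl)methyl member it is 9.6 kcal/mol: 1.0 kcal/mol apart, and so too close to call.

With the change of level the 3-chlorophenyl member's barrier moves by +2.1 kcal/mol and the (methoxycarbonyl)methyl member's by +2.9 kcal/mol: the gap (the (methoxycarbonyl)methyl member's barrier less the 3-chlorophenyl member's) goes from -1.8 kcal/mol to -1.0 kcal/mol and so moves by 0.8 kcal/mol.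

Across 212 counted pairs of 169 reactions in this class, the median size of a barrier's move is 1.8 kcal/mol, that of a gap's move 0.3 kcal/mol; 0.6 kcal/mol or less is the move of eight gaps in ten; where the gap is called at B3LYP-D3(BJ)/def2-SVP, in 99 pairs, the order holds at B3LYP-D3(BJ)/def2-TZVP in 86, turns in none and is too close to call in 13; the count takes in this pair too.

Should a further pair of this class come up, the gap at B3LYP-D3(BJ)/def2-SVP stands for the gap at B3LYP-D3(BJ)/def2-TZVP, give or take 0.6 kcal/mol in eight cases of ten; the barriers themselves move at least twice as far: 1.8 kcal/mol in the median against 0.3 kcal/mol; what is counted is what the change of level does to a pair's gap, not the error of either level.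

The gap of this pair moves by 0.8 kcal/mol, which lies beyond the 0.6 kcal/mol that covers eight cases of ten; and the order that is called at B3LYP-D3(BJ)/def2-SVP cannot be called at B3LYP-D3(BJ)/def2-TZVP.

How often such an estimate holds was counted on some computed cases of the class; for further cases it may hold less often.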